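`CC(=O)[N-:6]/[N+:8](C)=[N:3]/C.C/[CH:7]=[CH:1]/C>>CC(=O)[N:6]1[N:8](C)[N:3](C)[C@H:7](C)[C@H:1]1C`

`CC(=O)[N-:6]/[N+:8](C)=[N:3]/C.C/[CH:7]=[CH:1]/CC#N>>CC(=O)[N:6]1[N:8](C)[N:3](C)[C@H:7](C)[C@H:1]1CC#N`

The two reactions shown share their class: either one, taken from left to right as drawn, is a 1,3-dipolar cycloaddition of an azimine to an alkene.

The methyl member and the cyanomethyl member have the same azimine on the left-hand side: a chain of three nitrogens, N6, N8 and N3, with an acetyl group on N6 and a methyl group on each of N8 and N3. N6 carries a formal negative charge, N8 carries a formal positive charge, and N8 is double-bonded to N3. The second molecule on the left-hand side of each reaction is an open-chain alkene, with C7 double-bonded to C1 and a methyl group on C7. The right-hand side of each reaction holds one uncharged molecule, a five-membered ring made of N6, N8, N3, C7 and C1. Two bonds form: N3-C7 and N6-C1. N3-N8 drops to a single bond, and C7-C1 drops to a single bond. The formal charges on N6 and N8 are gone. The one group that is changed sits directly on C1, an atom whose bonds change, on both sides of each reaction. In the methyl member, that group is a methyl group. In the cyanomethyl member, it is a cyanomethyl group: its methylene carbon is bonded to C1, and the cyano group stands one carbon away from C1.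

A reaction energy is, for both members, the difference between the separate, relaxed molecules of the two sides, left-hand side subtracted from right-hand side; the four numbers rest on the structures optimised at B3LYP-D3(BJ)/def2-SVP, on which the harmonic frequencies are computed at the same level; lower means more negative or less positive, and a lower member is named only where the two differ by more than 1.0 kcal/mol; only the kind of energy changes; level and medium stay B3LYP-D3(BJ)/def2-SVP and the gas phase; in the free energies the temperature is 298.15 K and each molecule is an ideal gas at 1 atm; two molecules end as one in both reactions: translation and rotation are given up for vibration, a loss of entropy that the free energy counts and the electronic energy does not.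

Taken in electronic energy, the reaction energy is -44.2 kcal/mol in the methyl member's case and -48.5 kcal/mol in the cyanomethyl member's: a difference of 4.3 kcal/mol, and the cyanomethyl member lies lower.

In free energy the reaction energy of the methyl member is -25.1 kcal/mol and that of the cyanomethyl member -29.0 kcal/mol; the two differ by 3.9 kcal/mol, with the cyanomethyl member the lower.

The cyanomethyl member's reaction energy less the methyl member's equals the energy of an exchange on paper, in which the cyanomethyl member's reaction runs forwards and the methyl member's backwards.

The methyl member's reaction energy shifts by +19.1 kcal/mol between electronic energy and free energy; the cyanomethyl member's shifts by +19.5 kcal/mol; with its sign, the difference is -4.3 kcal/mol before and -3.9 kcal/mol after the change, 0.4 kcal/mol apart.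

The count for this class covers 300 pairs built from 222 reactions: the median shift of a reaction energy is 19.1 kcal/mol in size, the median change of a difference 0.6 kcal/mol; eight in ten differences change by 1.0 kcal/mol or less; a lower member is named in electronic energy in 235 pairs; in free energy that member stays lower in 219, gives way in none, and the call is too close in 16; this pair was itself counted for the class.

If a further pair from the class is to be judged, take the difference as it stands in electronic energy and use that value in free energy: eight pairs out of ten stay within 1.0 kcal/mol; in 219 of the 235 ranked pairs the lower member stays the same; for a single reaction energy the median shift is 19.1 kcal/mol: at least twice a difference's 0.6 kcal/mol; what is measured is the change of the kind of energy, not the error of the harmonic treatment.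

In this pair the difference changes by 0.4 kcal/mol, within the rule's 1.0 kcal/mol; in electronic energy as in free energy, the lower reaction energy belongs to the cyanomethyl member.

How often such an estimate holds was counted on some computed cases of the class; for further cases it may hold less often.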